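Let me start with the drawing: `C[C:7](C)=[CH:2][CH2:3][S@:4](C)=[N:1]C(=O)C(F)F>>C[C:7](C)([CH:2]=[CH2:3])[N:1](C(=O)C(F)F)[S:4]C`. S4 carries a methyl group, the double-bonded N1 and the allyl chain through C3. N1 carries an acyl group, and that group ends in a difluoromethyl group. C7, at the other end of the alkene, carries two methyl groups. C2 stands between C3 and C7 and holds one hydrogen.

What must change? I read it off the two sides. C7-N1 forms. C3-S4 breaks. C2-C3 rises to a double bond. C7-C2 drops to a single bond, and so does N1-S4. On the right, N1 holds C7, S4 and the acyl group, and the alkene is terminal.

The step drawn here, read from left to right, is a [2,3] rearrangement of an allyl sulfilimine to an N-allyl sulfenamide.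

What would one expect from the structures alone? The forecaster reasoned that no charged intermediate was involved. It reasoned that the acyl group would make N1 a poorer nucleophile toward C7 and raise the barrier a little. The forecaster thought that the difluoromethyl group would strengthen that effect. It expected the tertiary centre at C7 to add some cost as well.

For the energy of the whole step, the forecaster argued that a strong carbon-nitrogen single bond and a terminal alkene would replace a weak carbon-sulfur bond and a polarized sulfur-nitrogen bond. That should make the reaction clearly downhill, though the new quaternary carbon and the lost alkene substitution should temper it.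

Now I need energies. What follows is electronic energy at ωB97M-V/def2-TZVP on geometries from B3LYP-D3(BJ)/def2-SVP in the gas phase, with each barrier counted from the reactant at its lowest located minimum, wherever nothing else is named.

How high is the climb? The calculation finds a 22.9 kcal/mol barrier at ωB97M-V/def2-TZVP//B3LYP-D3(BJ)/def2-SVP in the gas phase, in electronic energy, above the reactant at its lowest located minimum. The blind forecast of 22.0 kcal/mol for the barrier in electronic energy above the reactant at its lowest located minimum at ωB97M-V/def2-TZVP//B3LYP-D3(BJ)/def2-SVP in the gas phase lies 0.9 kcal/mol under the calculated value and counts as a hit.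

From where do I count, though? The path has its own minimum at the reactant end, and I can take that as the start. Counted from there, I get a 15.5 kcal/mol barrier at ωB97M-V/def2-TZVP//B3LYP-D3(BJ)/def2-SVP in the gas phase, in electronic energy, above the minimum at the reactant end of the path.

Next I keep the geometries and change the level. Side by side, the barrier in electronic energy above the reactant at its lowest located minimum in the gas phase, always with the saddle point and the minima on both sides as optimised at B3LYP-D3(BJ)/def2-SVP, comes to 14.8 kcal/mol at B3LYP-D3(BJ)/def2-SVP, 22.1 kcal/mol at M06-2X/def2-TZVP, 22.9 kcal/mol at ωB97X-D/def2-TZVP and 22.9 kcal/mol at ωB97M-V/def2-TZVP. I take the shifts one at a time. With B3LYP-D3(BJ)/def2-SVP as the reference, M06-2X/def2-TZVP//B3LYP-D3(BJ)/def2-SVP gives a barrier, counted from the reactant at its lowest located minimum, that is 7.3 kcal/mol higher, in electronic energy in the gas phase. With B3LYP-D3(BJ)/def2-SVP as the reference, ωB97X-D/def2-TZVP//B3LYP-D3(BJ)/def2-SVP gives a barrier, counted from the reactant at its lowest located minimum, that is 8.1 kcal/mol higher, in electronic energy in the gas phase.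

Where does the step lead? The step has a -9.8 kcal/mol reaction energy at ωB97M-V/def2-TZVP//B3LYP-D3(BJ)/def2-SVP in the gas phase, in electronic energy, between the reactant and the product, each at its lowest located minimum. The blind forecast of -20.0 kcal/mol for the reaction energy in electronic energy between the reactant and the product, each at its lowest located minimum at ωB97M-V/def2-TZVP//B3LYP-D3(BJ)/def2-SVP in the gas phase lies 10.2 kcal/mol under the calculated value. The path shows a -16.0 kcal/mol reaction energy at ωB97M-V/def2-TZVP//B3LYP-D3(BJ)/def2-SVP in the gas phase, in electronic energy, between the minima at the two ends of the path. It also shows a -22.8 kcal/mol reaction energy at B3LYP-D3(BJ)/def2-SVP in the gas phase, in electronic energy, between the minima at the two ends of the path.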